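Of the four reacting carbons, three carry only hydrogen and one carries an aryl ring, as drawn in `[CH:4]#[N+:9][CH2-:2].Fc1cccc([C:1]#[CH:8])c1>>Fc1cccc([C:1]2=[CH:8][CH:4]=[N:9][CH2:2]2)c1`. The step drawn here, read from left to right, is a 1,3-dipolar cycloaddition of a nitrile ylide to an alkyne. The nitrile ylide is a chain of three heavy atoms. C4, a terminal carbon with one hydrogen, is triply bonded to N9, which has the formal positive charge, and N9 is bonded to C2, a methylene end with the formal negative charge. The alkyne is terminal: C8 bears one hydrogen, and C1 bears a phenyl ring whose fluorine stands meta to the alkyne. Two bonds form: C4-C8 joins the hydrogen-bearing end of the ylide to the hydrogen-bearing end of the alkyne, and C2-C1 joins the methylene end to the aryl-bearing carbon. C8-C1, a triple bond in the alkyne, is a double bond in the product. The product has a new five-membered ring with one nitrogen in it. In that ring, C4 now has a double bond to nitrogen, and C2 is a methylene between nitrogen and C1. Counted from the separated molecules: electronic energies, gas phase, geometries from B3LYP-D3(BJ)/def2-SVP throughout. 5.4 kcal/mol at B3LYP-D3(BJ)/def2-SVP, 8.3 kcal/mol at ωB97M-V/def2-TZVP: this step's barrier moves by +2.9 kcal/mol between the two. Among the 143 steps of its class computed alike the median move is +2.8 kcal/mol; between +2.2 kcal/mol and +3.5 kcal/mol lie eight of ten: this step lies inside that span. For a next step computed alike expect the barrier at ωB97M-V/def2-TZVP within 0.7 kcal/mol of its barrier at B3LYP-D3(BJ)/def2-SVP plus the class's median: of the steps counted, eight of ten or more bear that out. Left as it stands, this step's 5.4 kcal/mol at B3LYP-D3(BJ)/def2-SVP lies 2.9 kcal/mol from its barrier at ωB97M-V/def2-TZVP; the sum with the median, 8.2 kcal/mol, is 0.1 kcal/mol off, within the allowance. The 143 steps counted include this step.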